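`CC(C)[N+:3]([B-:2](F)(F)[CH2:1][CH:4]=[CH2:6])=[CH2:8]`

The bonds to be made and broken are C6-C8, which forms, and C1-B2, which breaks, in the reaction `CC(C)[N+:3]([B-:2](F)(F)[CH2:1][CH:4]=[CH2:6])=[CH2:8]>>CC(C)[N:3]([B:2](F)F)[CH2:8][CH2:6][CH:4]=[CH2:1]`. The step drawn here, read from left to right, is a transfer of the allyl group from boron to the imine carbon within the adduct of an allylborane with an imine, over a ring of six, giving an aminoborane. The reactant `CC(C)[N+:3]([B-:2](F)(F)[CH2:1][CH:4]=[CH2:6])=[CH2:8]` is a zwitterion as drawn, with the formal negative charge on boron and the formal positive charge on nitrogen. B2 bears two fluorine atoms, the methylene carbon C1 and N3. N3 bears B2, an isopropyl group and, through a double bond, the methylene carbon C8. From C1 the allyl group runs to the methine carbon C4, which is joined by a double bond to the terminal methylene carbon C6. The new bond therefore links two methylene ends, C6 of the carbon-carbon double bond and C8 of the carbon-nitrogen double bond. C6-C4 drops to a single bond, C4-C1 rises to a double bond, and N3-C8 drops to a single bond. The product `CC(C)[N:3]([B:2](F)F)[CH2:8][CH2:6][CH:4]=[CH2:1]` is uncharged as drawn: B2 now bears the two fluorine atoms and N3 as its three neighbours, C8 now bears C6, and C1 is the new terminal methylene carbon. Electronic energies in the gas phase, barriers from the reactant at its lowest located minimum; both levels on geometries from B3LYP-D3(BJ)/def2-SVP. This step's numbers are for its boat transition state. At B3LYP-D3(BJ)/def2-SVP this step's barrier is 12.5 kcal/mol, at B3LYP-D3(BJ)/def2-TZVP 13.8 kcal/mol: a move by +1.3 kcal/mol. Among the 192 steps of its class computed alike the median move is +1.4 kcal/mol; between +1.0 kcal/mol and +1.9 kcal/mol lie eight of ten: this step lies inside that span. Take what B3LYP-D3(BJ)/def2-SVP gives for the barrier of a next step computed alike, add the class's median, and the result estimates the B3LYP-D3(BJ)/def2-TZVP barrier within an allowance of 0.5 kcal/mol: the sum lay that near in eight of ten or more of the steps counted. If nothing is added, this step's barrier at B3LYP-D3(BJ)/def2-SVP is 1.3 kcal/mol off the one at B3LYP-D3(BJ)/def2-TZVP; the sum with the median is 13.9 kcal/mol, 0.1 kcal/mol the distance left: within the allowance. This step is itself among the 192 steps counted.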